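Question: which bonds change between the labelled atoms of this step, and where does its computed barrier stand in its class?

In `CC[N-:5]/[N+:2](C)=[N:6]/C.O=[N+]([O-])[CH:8]=[CH2:4]>>CC[N:5]1[N:2](C)[N:6](C)[C@H:8]([N+](=O)[O-])[CH2:4]1`, an ethyl group sits on N5, a methyl group on N2 and another on N6, a nitro group sits on C8, and C4 is a methylene end. The step drawn here, read from left to right, is a 1,3-dipolar cycloaddition of an azimine to an alkene.

The azimine `CC[N-:5]/[N+:2](C)=[N:6]/C` is a chain of three nitrogens with N2 as its middle atom. N5 bears the formal negative charge, N2 bears the formal positive charge, and N2 is drawn double to N6. The alkene `[CH2:4]=[CH:8][N+](=O)[O-]` is nitroethene, with its double bond between C8 and C4. Two new bonds form: N6-C8 and N5-C4. N6-N2 drops to a single bond, and C8-C4 drops to a single bond. The formal charges on N5 and N2 are gone in the product `CC[N:5]1[CH2:4][C@@H:8]([N+](=O)[O-])[N:6](C)[N:2]1C`, a ring of five atoms running N5, N2, N6, C8, C4, in which C8 is a stereocentre. At the saddle point the reacting atoms form a ring of five atoms, and the transition state is exo.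

As its zero a barrier has the separated molecules; every structure stays as optimised in the gas phase; a solvent model changes the energy alone; barriers are told in electronic energy, at B3LYP-D3(BJ)/def2-SVP. From the gas phase to a conductor-like polarizable continuum model of toluene this step's barrier goes from 3.6 kcal/mol to 4.5 kcal/mol, and the shift is +0.9 kcal/mol. Taking the 203 counted steps of the class together, the barrier shifts by a median of +2.3 kcal/mol, in eight of ten steps by +1.0 kcal/mol to +3.5 kcal/mol; this step belongs to those counted and lies below that span. With a further step of the class in view, add 2.3 kcal/mol to its barrier in the gas phase to estimate the one in the conductor-like model of toluene; the margin that goes with the estimate is 1.3 kcal/mol, the farthest that the span runs from its median; the margin speaks of the shift alone and leaves open whether the continuum model is right; the margin of this class is larger than half of its median shift (1.3 kcal/mol against 2.3 kcal/mol): in eight of ten counted steps the barrier shifts the same way, by +1.0 kcal/mol at one end and +3.5 kcal/mol at the other. With this step's own numbers the rule reads 3.6 kcal/mol plus 2.3 kcal/mol, or 5.9 kcal/mol; computed in the conductor-like model of toluene, the barrier is 4.5 kcal/mol; the two lie 1.4 kcal/mol apart, outside the margin; the barrier in the gas phase, left as it is, lies 0.9 kcal/mol from the value computed in the conductor-like model of toluene: nearer than the rule's estimate.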